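I start with the bonds to make and break, and I read them off the drawing: `O=Cc1cn[c:8]([N:2]=[N+:4]=[N-:6])[n:9]c1>>O=Cc1cn[c:8]2[n:2][n:4][n:6][n:9]2c1`. N9-N6 is the one new bond. No bond breaks. C8-N2 and N4-N6 are bonds on both sides of the arrow. I commit to that list and go on.

On the left, C8 carries a chain of three nitrogens, N2, N4 and N6, and N6 is the free end. N4 has the formal positive charge and N6 the formal negative charge. C8 is also bonded to N9, a nitrogen of the six-membered ring. The aldehyde group stands on the carbon across that ring from C8. On the right, N6 is bonded to N9. C8, N2, N4, N6 and N9 now make a five-membered ring, and it shares C8 and N9 with the six-membered ring. Both formal charges are gone.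

As drawn, from left to right, this step is an azide-tetrazole ring closure.

So I have one saddle point to look at, with a minimum on each side. It and those minima were optimised at B3LYP-D3(BJ)/def2-SVP. Every other level here is a single point on those geometries. Three things are open. What does each change of level do to the barrier? How high is the barrier at each level? What energy lies between the two sides at each level?

I fix the convention now: barriers are counted from the reactant at its lowest located minimum; unless something else is named they are given in electronic energy, in the gas phase, at B3LYP-D3(BJ)/def2-SVP.

I take the shifts one level at a time. I start with the level that changes the basis set alone: going from B3LYP-D3(BJ)/def2-SVP to B3LYP-D3(BJ)/6-31G(d)//B3LYP-D3(BJ)/def2-SVP, in electronic energy in the gas phase, lowers the barrier, counted from the reactant at its lowest located minimum, by 2.9 kcal/mol. Next comes a new functional on that same basis set: going from B3LYP-D3(BJ)/def2-SVP to M06-2X/6-31G(d)//B3LYP-D3(BJ)/def2-SVP, in electronic energy in the gas phase, moves the barrier, counted from the reactant at its lowest located minimum, by 0.4 kcal/mol, which counts as about the same. I keep that functional and change the basis set again: going from B3LYP-D3(BJ)/def2-SVP to M06-2X/def2-TZVP//B3LYP-D3(BJ)/def2-SVP, in electronic energy in the gas phase, raises the barrier, counted from the reactant at its lowest located minimum, by 2.9 kcal/mol. Last comes a third functional, back on the basis set of the optimisation: going from B3LYP-D3(BJ)/def2-SVP to ωB97X-D/def2-SVP//B3LYP-D3(BJ)/def2-SVP, in electronic energy in the gas phase, raises the barrier, counted from the reactant at its lowest located minimum, by 1.3 kcal/mol.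

Now the barriers themselves, in the same sequence. Closing the ring from the azide chain takes a barrier in electronic energy above the reactant at its lowest located minimum at B3LYP-D3(BJ)/def2-SVP in the gas phase that comes to 25.0 kcal/mol. With the basis set swapped, the calculation puts the step at a barrier in electronic energy above the reactant at its lowest located minimum at B3LYP-D3(BJ)/6-31G(d)//B3LYP-D3(BJ)/def2-SVP in the gas phase that comes to 22.1 kcal/mol. The next entry for this ring closing is a barrier in electronic energy above the reactant at its lowest located minimum at M06-2X/6-31G(d)//B3LYP-D3(BJ)/def2-SVP in the gas phase that comes to 25.4 kcal/mol. I then write down a barrier in electronic energy above the reactant at its lowest located minimum at M06-2X/def2-TZVP//B3LYP-D3(BJ)/def2-SVP in the gas phase that comes to 27.8 kcal/mol. The sequence of barriers ends with a barrier in electronic energy above the reactant at its lowest located minimum at ωB97X-D/def2-SVP//B3LYP-D3(BJ)/def2-SVP in the gas phase that comes to 26.3 kcal/mol.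

That leaves the two sides of the arrow, open chain against fused rings. The computed step as drawn carries a 7.6 kcal/mol reaction energy in electronic energy between the separate, relaxed molecules of the two sides at B3LYP-D3(BJ)/def2-SVP in the gas phase. With the basis set swapped, I have a 4.4 kcal/mol reaction energy in electronic energy between the separate, relaxed molecules of the two sides at B3LYP-D3(BJ)/6-31G(d)//B3LYP-D3(BJ)/def2-SVP in the gas phase. The next entry is a 1.8 kcal/mol reaction energy in electronic energy between the separate, relaxed molecules of the two sides at M06-2X/6-31G(d)//B3LYP-D3(BJ)/def2-SVP in the gas phase. I then write down a 4.6 kcal/mol reaction energy in electronic energy between the separate, relaxed molecules of the two sides at M06-2X/def2-TZVP//B3LYP-D3(BJ)/def2-SVP in the gas phase. The sequence closes with a 4.0 kcal/mol reaction energy in electronic energy between the separate, relaxed molecules of the two sides at ωB97X-D/def2-SVP//B3LYP-D3(BJ)/def2-SVP in the gas phase.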